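I look at `C[CH:9](C)[C:1](O)(C#N)[OH:5]` and I retell what the forecaster thought on seeing it. The forecaster pictured a four-centre elimination. I write down the whole change for myself: `C[CH:9](C)[C:1](O)(C#N)[OH:5]>>N#C[C:1](O)=[O:5].C[CH2:9]C`. Reading the drawn structures, C9-H5 forms. H5-O5 breaks. C9-C1 breaks. In the reactant, C1 carries two hydroxyl groups, a cyano group and the isopropyl carbon C9. The products are `N#CC(=O)O` and `CCC`.

Now the reasoning toward a barrier. The forecaster reasoned that a small ring of reacting atoms would be costly to reach. It reasoned that a saturated carbon has no lone pair to take up a hydrogen. C9 could only accept H5, the forecaster argued, once its bond to C1 had stretched a good deal. Steps of this kind should therefore come with high barriers, in the forecaster's view.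

Then the forecaster weighed what might bring the number down. It expected help from the carbonyl group that is made. The remaining hydroxyl group was expected to feed electron density to C1. The forecaster thought that a secondary carbon would give a weaker bond to C1 than a primary one would. The cyano group was expected to work the other way, by destabilising positive charge on C1. The forecaster also thought that the cyano group would make the hydroxyl hydrogen more acidic. Weighing these effects, the forecaster guessed a value toward the low side of its own range.

Next the geometry. The forecaster expected H5 to sit roughly between its two partners. It reasoned that the hydrogen would stay somewhat closer to oxygen in absolute distance, since it thought bonds from oxygen to hydrogen to be intrinsically shorter. Both distances were expected to lie between their values in reactant and product. The forecaster judged that the heavy-atom distortion needed would give a central transition state.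

That is the forecast. I commit to it and turn to the calculation.

The saddle point and the energies are the RGD1 data set's: electronic energies at B3LYP-D3/TZVP in the gas phase, each side as the set optimised it, each molecule on its own. The set assigned the saddle point to this reaction with a trained classifier and reports no path followed from it at a DFT level. Bond orders (Wiberg, IAO basis) and IAO charges are ours, at B3LYP-D3(BJ)/def2-SVP on the set's geometries.

I take the geometry at the saddle point, where the reacting atoms form a ring of four atoms. The optimised structure has C9-H5 measuring 1.39 Å at the transition state. On this forming bond, the forecast of 1.47 Å for C9-H5 came out 0.08 Å too long, which counts as a hit. Next the bond from oxygen to hydrogen: the same structure shows H5-O5 measuring 1.31 Å. The forecast of 1.22 Å for H5-O5 came out 0.09 Å too short, which counts as a hit. The third changing bond appears as C9-C1 measuring 2.08 Å.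

Lengths done. Now the bond orders. I find C9-H5 with a bond order of 0.30 and H5-O5 with a bond order of 0.28. Beside them stand C9-C1 with a bond order of 0.41 and C1-O5 with a bond order of 1.17.

How far has each bond come? As shares of the change: C9-H5 has made 31% of its change in bond order, and H5-O5 has made 68% of its change in bond order. For the carbon-carbon bond, C9-C1 has made 56% of its change in bond order. Two comparisons are given: at the transition state, H5-O5 is further along than C9-H5, and C9-C1 is further along than C9-H5 at the transition state. Then the mean: on average the three forming and breaking bonds stand at 52% of their change in bond order at the transition state. As to the look of the saddle point, the blind forecast that the transition state would be central holds: the transition state is central.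

Only the energies remain. The two sides differ by a reaction energy that comes to 0.8 kcal/mol. For the way back, the calculation finds a reverse barrier above the separate products that comes to 79.6 kcal/mol. In the forward direction there is a barrier above the reactant that comes to 80.4 kcal/mol. Concerning that height, the blind forecast of 70.0 kcal/mol for the barrier came out 10.4 kcal/mol too low.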